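How high is the barrier for this ring to move? Start with the drawing: `[F:5][C:4]1([F:1])[CH2:3][CH2:2][CH:9]([CH2:7][CH2:6]1)[C@@H:8](C(NC1CCN(CC1)C(=O)CCc1cnccc1)=O)c1ccccc1`. The labelled ring, C9-C2-C3-C4-C6-C7, is all carbon, and that is the part to watch.

The motion is a cyclohexane ring moving out of its chair.

Now the ring's surroundings. C2, C3, C6 and C7 are plain methylene carbons. C4 sits across the ring from C9 and carries both fluorines, F1 and F5. C9 carries the one large substituent, through C8. C8 is a drawn stereocentre bearing a phenyl ring and an amide carbonyl. The amide nitrogen leads to a piperidine ring, whose own nitrogen is acylated by a short chain ending in a pyridine ring. All of that hangs off C8 and travels along with the ring.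

The neural network potential OrbMol v2 yielded energies and structures.

The drawing leaves the ring's shape open. Which way do C8 and the fluorines point at the start? The chair is the one in which C8 on C9 is equatorial, F5 on C4 is equatorial and F1 on C4 is axial. Does that make this chair the ring's resting form? A chair with an axial group need not be the lower of the ring's two chairs. What lies at each end of the path? From the chair the ring moves to a twist-boat. How deep is the ring's pucker along the way? The ring's puckering amplitude is 0.57 Å in the chair, 0.59 Å at the top and 0.76 Å in the twist-boat.

The potential stands in for ωB97M-V with def2-TZVPD.

Now for the energies along this one path.

Barriers start from the starting minimum, in gas-phase electronic energy.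

Leaving the chair, the ring climbs a 10.2 kcal/mol barrier.

The barrier comes from one initial conformer.

How does the far minimum sit against the start? Counted from the start, the final form is 5.7 kcal/mol higher. The twist-boat then has 4.5 kcal/mol for the reverse step.

Other ways out of this chair, and the other chair, were not computed.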